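`COC(=O)[N-:7][N+:8](C)=[CH2:6].C[CH:4]=[CH2:3]>>COC(=O)[N:7]1[N:8](C)[CH2:6][CH2:3][C@H:4]1C`

`COC(=O)[N-:7][N+:8](C)=[CH2:6].N#CC[CH:4]=[CH2:3]>>COC(=O)[N:7]1[N:8](C)[CH2:6][CH2:3][C@H:4]1CC#N`

One class holds both reactions shown: taken from left to right as drawn, either one is a 1,3-dipolar cycloaddition of an azomethine imine to an alkene.

Single change between the two: the group on C4 is methyl in the methyl member and cyanomethyl in the cyanomethyl member. That group is bonded directly to C4 on each side of each reaction, on an atom whose bonds change; in the cyanomethyl member the cyano group stands on the methylene carbon attached to C4, one atom off the reacting atoms. Left-hand side, both members: two separate molecules, the azomethine imine, with N7 carrying the formal negative charge, N8 the formal positive charge and C6 as the methylene end double-bonded to N8, and the alkene, with C3 as its methylene end double-bonded to C4. Right-hand side, both members: one molecule, a five-membered ring of N7, N8, C6, C3 and C4, with the formal charges gone. Two new bonds are there that the left-hand side lacks: C6-C3 forms and N7-C4 forms. C6-N8 drops to a single bond, and C3-C4 drops to a single bond. On the right-hand side C4 has four different neighbours: N7, C3, one hydrogen and the changed group.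

Right-hand side less left-hand side, taken between the separate, relaxed molecules of the two sides: that is either member's reaction energy; the same structures, optimised at B3LYP-D3(BJ)/def2-SVP, are used for both kinds of energy, and the harmonic frequencies come from that level; lower means further towards the negative; at 1.0 kcal/mol or less apart, two reaction energies are too close to call; only the kind of energy changes; level and medium stay B3LYP-D3(BJ)/def2-SVP and the gas phase; in the zero-point-corrected energy each molecule's electronic energy is raised by the zero-point energy of its harmonic vibrations.

In electronic energy the methyl member shows a reaction energy of -50.8 kcal/mol, the cyanomethyl member one of -53.7 kcal/mol; the difference comes to 2.9 kcal/mol, and the lower value belongs to the cyanomethyl member.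

In the zero-point-corrected energy the reaction energy of the methyl member is -45.7 kcal/mol and that of the cyanomethyl member -49.0 kcal/mol; the two differ by 3.3 kcal/mol, with the cyanomethyl member the lower.

The difference, the cyanomethyl member's reaction energy less the methyl member's, is what a formal exchange would cost or give: the cyanomethyl member's reaction forwards together with the methyl member's backwards.

On going from electronic energy to the zero-point-corrected energy the reaction energy of the methyl member shifts by +5.1 kcal/mol, the one of the cyanomethyl member by +4.7 kcal/mol; the difference reads -2.9 kcal/mol in electronic energy and -3.3 kcal/mol in the zero-point-corrected energy and so changes by 0.4 kcal/mol.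

In this class, where 113 pairs of 146 reactions are counted, one reaction energy shifts by 4.8 kcal/mol and a pair's difference by 0.3 kcal/mol (median sizes); in eight pairs out of ten the difference changes by 0.5 kcal/mol at most; a lower member can be named in electronic energy in 82 pairs: in the zero-point-corrected energy the same member is lower in 77, the other in none, and the call is too close in 5; this pair was itself counted.

On a further pair from this class, estimate the difference in the zero-point-corrected energy by the one in electronic energy; eight times out of ten the two lie within 0.5 kcal/mol; the ranking is kept in 77 of 82 ranked pairs; single reaction energies are shifted at least twice as much, 4.8 kcal/mol against 0.3 kcal/mol in the median; whether the harmonic treatment is right in itself, these counts do not say.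

This pair: a change of 0.4 kcal/mol in the difference, within the 0.5 kcal/mol that covers eight pairs in ten; in electronic energy as in the zero-point-corrected energy, the lower reaction energy belongs to the cyanomethyl member.

How often such an estimate holds was counted on some computed cases of the class; for further cases it may hold less often.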